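Look at the two molecules with me and read what is drawn. In `Clc1ccc([CH:6]=[N+:8]=[N-:9])cc1` the carbon C6 carries one hydrogen and a phenyl ring with chlorine at the para position. C6 is tied to N8, which bears the formal positive charge, and N8 is tied to the terminal N9, which bears the formal negative charge. The other molecule, `C[C:7]1=[CH:1]C1`, is a ring of three carbons with a double bond between C1 and C7. What sits on these two atoms? C7 holds a methyl group, C1 only a hydrogen, and both are joined to the same methylene carbon.

Now compare with the product `C[C@@:7]12C[C@@H:1]1[C@@H:6](c1ccc(Cl)cc1)[N:8]=[N:9]2`. Which bonds are new? C6-C1 forms and N9-C7 forms, so the carbon end of the diazo unit goes to the unsubstituted alkene carbon and the terminal nitrogen goes to the carbon with the methyl group. C6-N8 drops to a single bond, and C1-C7 drops to a single bond as well. At the saddle point the reacting atoms C6, N8, N9, C7 and C1 form a ring of five atoms.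

The saddle point and the minima on both sides were optimised at one level, and each of the other levels is a single point on those structures. A word on bookkeeping before any energy appears: barriers are counted from the separated molecules; unless something else is named they are given in electronic energy, in the gas phase, at B3LYP-D3(BJ)/def2-SVP. How high is the climb at the level of the geometries? The calculation gives a barrier of 7.8 kcal/mol in electronic energy above the separated molecules at B3LYP-D3(BJ)/def2-SVP in the gas phase.

What do the other levels say of the same saddle point? You meet next a barrier of 7.4 kcal/mol in electronic energy above the separated molecules at PBE0-D3(BJ)/def2-SVP//B3LYP-D3(BJ)/def2-SVP in the gas phase. With another basis set there is a barrier of 9.3 kcal/mol in electronic energy above the separated molecules at PBE0-D3(BJ)/def2-TZVP//B3LYP-D3(BJ)/def2-SVP in the gas phase. Turn then to the last functional, which yields a barrier of 10.8 kcal/mol in electronic energy above the separated molecules at ωB97X-D/def2-SVP//B3LYP-D3(BJ)/def2-SVP in the gas phase. Its second basis set brings a barrier of 11.4 kcal/mol in electronic energy above the separated molecules at ωB97X-D/6-311+G(d,p)//B3LYP-D3(BJ)/def2-SVP in the gas phase.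

And how much energy is set free? At the level of the geometries the computed result is a reaction energy in electronic energy between the separate, relaxed molecules of the two sides at B3LYP-D3(BJ)/def2-SVP in the gas phase that comes to -53.7 kcal/mol. Two single points may stand beside it. One has a reaction energy in electronic energy between the separate, relaxed molecules of the two sides at PBE0-D3(BJ)/def2-TZVP//B3LYP-D3(BJ)/def2-SVP in the gas phase that comes to -59.9 kcal/mol. The other has a reaction energy in electronic energy between the separate, relaxed molecules of the two sides at ωB97X-D/6-311+G(d,p)//B3LYP-D3(BJ)/def2-SVP in the gas phase that comes to -61.1 kcal/mol.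

Now the shifts of the barrier against the geometry's own level, in the same order of levels. To begin, in electronic energy in the gas phase, the change from B3LYP-D3(BJ)/def2-SVP to PBE0-D3(BJ)/def2-SVP//B3LYP-D3(BJ)/def2-SVP moves the barrier, counted from the separated molecules, by 0.4 kcal/mol, which counts as about the same. Next, in electronic energy in the gas phase, the change from B3LYP-D3(BJ)/def2-SVP to PBE0-D3(BJ)/def2-TZVP//B3LYP-D3(BJ)/def2-SVP raises the barrier, counted from the separated molecules, by 1.5 kcal/mol. Then, in electronic energy in the gas phase, the change from B3LYP-D3(BJ)/def2-SVP to ωB97X-D/def2-SVP//B3LYP-D3(BJ)/def2-SVP raises the barrier, counted from the separated molecules, by 3.0 kcal/mol. Finally, in electronic energy in the gas phase, the change from B3LYP-D3(BJ)/def2-SVP to ωB97X-D/6-311+G(d,p)//B3LYP-D3(BJ)/def2-SVP raises the barrier, counted from the separated molecules, by 3.6 kcal/mol.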